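The ring of atoms in which the bonds change has five members, three from the nitrone and two from the alkyne of the reaction `CC(=O)/[CH:4]=[N+:8](/C)[O-:5].CC[C:3]#[C:1]C>>CC[C:3]1=[C:1](C)[C@@H:4](C(C)=O)[N:8](C)[O:5]1`. The nitrone contributes the chain C4, N8, O5: N8 carries the formal positive charge and a methyl group, O5 carries the formal negative charge, and a double bond joins C4 to N8. C4 bears one hydrogen and an acetyl group, whose carbonyl carbon is attached directly to the reacting atom. The alkyne contributes C1 and C3, joined by the triple bond: C1 bears a methyl group, C3 an ethyl group. Two bonds form, each joining an end of the chain to a carbon of the alkyne: C4-C1 closes at one end, and O5-C3 closes at the other. C4-N8 drops to a single bond, and C1-C3 drops to a double bond. The new ring holds an oxygen and a nitrogen bonded to each other, its carbon-carbon double bond lies between C1 and C3, N8 and O5 carry no formal charge, and C4 is now a stereocentre. 57 reactions that we have computed ourselves make up a card (the numbers of one class's reactions, counted together) of this reaction's class: each is, as drawn, a 1,3-dipolar cycloaddition of a nitrone to an alkyne; without exception they pair a nitrone with a disubstituted alkyne. At ωB97M-V/def2-TZVP//B3LYP-D3(BJ)/def2-SVP in the gas phase, all energies are electronic; a barrier counts from the separated molecules. Eight of ten barriers of the card lie between 6.5 kcal/mol and 14.5 kcal/mol; the median is 12.0 kcal/mol. Estimating each member by the median of all the others gives a mean absolute error of 2.3 kcal/mol, and 61% of the members come out within two kcal/mol. For this reaction, left out of the count, the card says 11.9 kcal/mol. Computed, this reaction's barrier comes to 12.5 kcal/mol. Of the card's barriers eight in ten fill a range, and this one lies inside it. The estimate missed by 0.6 kcal/mol, too low; that is smaller than the card's mean error of 2.3 kcal/mol. At the saddle point, in eight of ten of the card's reactions C4-C1 measures between 2.07 Å and 2.28 Å; the card's estimate is 2.20 Å, the calculated length 2.22 Å; in eight of ten of the card's reactions O5-C3 measures between 2.02 Å and 2.32 Å; the card's estimate is 2.12 Å, the calculated length 2.07 Å.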